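`CC(=O)[C:9]#[N+:4][O-:3].CC/[CH:2]=[CH:7]\C`

Two bonds have to be made in this step: C9-C2 forms and O3-C7 forms. No bond is marked as breaking. The partners are `CC(=O)[C:9]#[N+:4][O-:3]`, in which C9, N4 and O3 stand in a row with a formal positive charge on N4 and a formal negative charge on O3, and `CC/[CH:2]=[CH:7]\C`, in which C2 carries an ethyl group and C7 a methyl group. An acetyl group stands on C9. In the drawn structures C2-C7 drops to a single bond, and the carbon-nitrogen triple bond of the first partner is drawn as a double bond in the product `CC[C@H:2]1[C:9](C(C)=O)=[N:4][O:3][C@H:7]1C`. At the transition state the reacting atoms C9, N4, O3, C7 and C2 form a ring of five atoms.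

The structures leave open what a review has to be precise about. How high is the saddle point, and above what? Does the number depend on whether the count begins at two separate molecules or at the complex that they form? How far apart do the levels of theory lie on one and the same set of geometries?

A convention comes before any energy: unless something else is named, an energy here is an electronic energy at ωB97M-V/def2-TZVP on geometries from B3LYP-D3(BJ)/def2-SVP in the gas phase, and a barrier is counted from the separated molecules. Under that convention the calculation gives a 9.9 kcal/mol barrier in electronic energy above the separated molecules at ωB97M-V/def2-TZVP//B3LYP-D3(BJ)/def2-SVP in the gas phase.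

The starting point of the count is the next variable. The same saddle point, referred to the other zero, shows a 15.8 kcal/mol barrier in electronic energy above the complex of the two partners at ωB97M-V/def2-TZVP//B3LYP-D3(BJ)/def2-SVP in the gas phase. Both figures describe one geometry and one step; what differs is the reference.

The level of theory remains. With all structures held fixed, on the geometries optimised at B3LYP-D3(BJ)/def2-SVP, the saddle point's and those of the minima on both sides, the barrier in electronic energy above the separated molecules in the gas phase comes to 5.1 kcal/mol at B3LYP-D3(BJ)/def2-SVP, 3.5 kcal/mol at B3LYP-D3(BJ)/6-31G(d), 11.9 kcal/mol at M06-2X/def2-TZVP, 11.7 kcal/mol at ωB97X-D/def2-TZVP and 9.9 kcal/mol at ωB97M-V/def2-TZVP. Each entry can also be read as a shift against the level that supplied the geometries. For one of the triple-zeta functionals, set against B3LYP-D3(BJ)/def2-SVP, M06-2X/def2-TZVP//B3LYP-D3(BJ)/def2-SVP raises the barrier, counted from the separated molecules, by 6.8 kcal/mol, both in electronic energy in the gas phase. For another, set against B3LYP-D3(BJ)/def2-SVP, ωB97X-D/def2-TZVP//B3LYP-D3(BJ)/def2-SVP raises the barrier, counted from the separated molecules, by 6.6 kcal/mol, both in electronic energy in the gas phase. For the other double-zeta basis, set against B3LYP-D3(BJ)/def2-SVP, B3LYP-D3(BJ)/6-31G(d)//B3LYP-D3(BJ)/def2-SVP lowers the barrier, counted from the separated molecules, by 1.6 kcal/mol, both in electronic energy in the gas phase. These results show a spread for this case and give no verdict among the levels.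

The distance between the two zeros is also available at the level of the geometries: counted from the complex of the two partners the barrier in electronic energy at B3LYP-D3(BJ)/def2-SVP in the gas phase is 7.6 kcal/mol higher than counted from the separated molecules. One caution: in a basis of this size each partner borrows the other's basis functions once the two are close, which lowers the complex and the transition state by a few kcal/mol against the separated molecules (basis-set superposition).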